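Start with the drawing, and read off which groups sit on the reacting atoms: `c1ccc([C:7]#[N+:2][CH2-:9])cc1.FC(F)(F)[C:1]#[N:4]>>FC(F)(F)[C:1]1=[N:4][CH2:9][N:2]=[C:7]1c1ccccc1`. The step drawn here, read from left to right, is a 1,3-dipolar cycloaddition of a nitrile ylide to a cyano group. What stands on the left? The molecule `[CH2-:9][N+:2]#[C:7]c1ccccc1` is the nitrile ylide, and you can pick out its chain of three atoms: C7, N2 and C9. C7 carries a phenyl ring and is joined by a triple bond to N2, which stands in the middle of the chain with a formal positive charge. C9 is a methylene end with its two hydrogens and a formal negative charge. Its partner `[N:4]#[C:1]C(F)(F)F` holds the cyano group, made up of C1 and N4. C1 carries a trifluoromethyl group, and N4 is the bare end of the cyano group. And on the right? The product `FC(F)(F)[C:1]1=[N:4][CH2:9][N:2]=[C:7]1c1ccccc1` is one neutral molecule with a five-membered ring. Which bonds are new? Two bonds form, and you find them by joining the ends of the chain to the ends of the cyano group. C7-C1 links the carbon bearing the phenyl ring to the carbon bearing the trifluoromethyl group, and C9-N4 links the methylene carbon to the cyano nitrogen. What is gone? C1-N4 is a triple bond on the left and a double bond on the right. The triple bond of the ylide is a double bond on the right too. The two formal charges of the ylide are gone as well, for N2 and C9 carry none in the product. The two reaction energies told here are taken between the separate, relaxed molecules of the two sides, as the product side's energy less the reactant side's; energies, geometries and harmonic frequencies alike come from B3LYP-D3(BJ)/def2-SVP, gas phase; throughout this class two molecules become one. A correction of +5.2 kcal/mol leads from this step's reaction energy of -70.6 kcal/mol in electronic energy to -65.4 kcal/mol with zero-point energy. Every vibration keeps some energy even at absolute zero, its zero-point energy, and the correction is the change of that energy; one molecule made from two has more vibrations than the two had together. Across all classes, over 30,156 computed steps in which two molecules become one (none larger than 28 non-hydrogen atoms), the correction has a median of +4.5 kcal/mol, and four in five lie between +3.4 kcal/mol and +5.6 kcal/mol; where no class is known, the rule by the count of molecules serves: add 4.5 kcal/mol to the electronic reaction energy and keep a margin of 1.1 kcal/mol. That count is mostly of cycloadditions, though, and a whole class of any kind can lie outside its margin. Narrowed to this class (54 counted steps) the median correction is +5.3 kcal/mol and four in five fall between +5.0 kcal/mol and +5.9 kcal/mol; this step lies inside that range. The class's rule gives a further step's reaction energy with zero-point energy as its electronic reaction energy plus 5.3 kcal/mol, and its margin is 0.6 kcal/mol, that range's farthest reach from its median, which covers at least four in five of the counted steps; what the margin covers is the correction's spread, not the error of a reaction energy. On this step, by the count of molecules alone, -70.6 kcal/mol plus 4.5 kcal/mol gives -66.1 kcal/mol, which lies 0.7 kcal/mol from the computed -65.4 kcal/mol: inside the count's margin of 1.1 kcal/mol. With the class known, -70.6 kcal/mol plus 5.3 kcal/mol comes to -65.3 kcal/mol, which leaves 0.1 kcal/mol to the computed -65.4 kcal/mol, inside the class's margin of 0.6 kcal/mol; the nearer estimate is the class's.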